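Start with the left side of this reaction: `CCC/[CH:3]=[CH:4]/[O:2][CH2:1]/[CH:7]=[CH:5]\C>>CCC[C@@H:3]([C@H:5](C)[CH:7]=[CH2:1])[CH:4]=[O:2]`. What sits around the reacting atoms? The ether oxygen O2 stands between two carbons, C4 and C1. C4 carries one hydrogen and is double-bonded to C3, and C3 carries one hydrogen and the propyl group. C1 is a methylene group joined to C7, and C7 is double-bonded to C5, which carries one hydrogen and the methyl group. You can read the geometry of both double bonds as drawn as well: across C3-C4 the propyl group and O2 stand trans, and across C7-C5 the methyl group and C1 stand cis.

Now trace the chain C3, C4, O2, C1, C7, C5. That is six atoms in a row, and its two ends, C3 and C5, are alkene carbons that each carry an alkyl group. Which bonds must change to get from the left side to the right? In this step C3-C5 forms and O2-C1 breaks. C4-O2 rises to a double bond and C1-C7 rises to a double bond, while C3-C4 drops to a single bond and C7-C5 drops to a single bond. So one bond forms, one breaks, and four change their order.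

What do you have at the end? O2 is now the oxygen of an aldehyde group, double-bonded to C4. C3 carries that aldehyde group, the propyl group, one hydrogen and C5. C5 carries the methyl group, one hydrogen and a vinyl group, in which C7 is double-bonded to the terminal methylene C1. C3 and C5 are both stereocentres as drawn, and the ether on the left has none. At the saddle point, the reacting atoms form a ring of six atoms in a boat shape.

How high is the saddle point of this step?

No structure was relaxed in a solvent: each number there rests on single points at the gas-phase geometries and is set against the gas phase; energies are electronic, at B3LYP-D3(BJ)/def2-SVP, the barrier counted from the minimum at the reactant end of the path; 0.5 kcal/mol or less counts as about the same. The calculation gives a barrier of 31.1 kcal/mol in the gas phase. The conductor-like model lowers the barrier by 1.7 kcal/mol in acetonitrile and lowers it by 0.9 kcal/mol in toluene. SMD lowers the barrier by 0.9 kcal/mol in acetonitrile and lowers it by 0.3 kcal/mol in toluene: the second counts as about the same as in the gas phase. For acetonitrile SMD leaves the barrier 0.8 kcal/mol above the conductor-like model's, the larger of the two gaps between the models. By charge is meant the IAO charge. The labelled atoms are C1, O2, C3, C4, C5 and C7, the six atoms of the chain as drawn, and at them C3-C5 forms, O2-C1 breaks, C4-O2 rises to a double bond, C1-C7 rises to a double bond, C3-C4 drops to a single bond and C7-C5 drops to a single bond. The labelled atoms bear 0.18 e more charge, whatever its sign, at the transition state than at the reactant end of the path. Take 100 steps computed alike whose labelled atoms bear over 0.10 e more charge, signs aside, at the transition state: acetonitrile in the conductor-like model lowers the barrier in 64 of them, leaves it about the same in 20 and raises it in 16; this step is among the 64 with the lower barrier; in SMD acetonitrile lowers this step's barrier.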